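The bonds to make are what I look for first in `C1CC1[C:3]#[N+:7][CH2-:6].COC(=O)[C:4]#[N:1]>>COC(=O)[C:4]1=[N:1][CH2:6][N:7]=[C:3]1C1CC1`: C3-C4 forms and C6-N1 forms. I see no bond that has to break outright. C4-N1 and C3-N7 are triple on the left and double on the right. The drawn product carries a five-membered ring. I note the neighbours next. C3 bears a three-membered carbon ring, C4 bears the ester group, and C6 is a methylene end.

As drawn, from left to right, this step is a 1,3-dipolar cycloaddition of a nitrile ylide to a cyano group.

Partner A is `[CH2-:6][N+:7]#[C:3]C1CC1`, which bears C3, C6 and N7, and partner B is `COC(=O)[C:4]#[N:1]`, which bears N1 and C4.

I have four things to settle now. What does the saddle point look like? Does one new bond run ahead of the other? Which partner gives electrons? How high is the climb?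

I start with geometry. The optimised saddle point has 2.24 Å for C3-C4 and 2.43 Å for C6-N1 at the transition state. I set beside these the finished ring, with C3-C4 at 1.50 Å at the product end of the path and C6-N1 at 1.45 Å.

Distances alone leave me short of a measure of progress, and I need a scale for that. Here, by bond order is meant the Wiberg bond order in the IAO basis, by charge the IAO charge, at B3LYP-D3(BJ)/def2-SVP.

Which of the two new bonds has come further? On this scale, the bond order of C3-C4 at the transition state, 0.25, and that of C6-N1, 0.21, are about the same. I want percentages as well. C3-C4 stands at 24% of its change in bond order at the transition state, and C6-N1 stands at 20% of its change in bond order. I commit to the verdict: C3-C4 and C6-N1 are about equally far along at the transition state.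

What about the two bonds that carry the old framework? The saddle point has a bond order of 2.59 for C4-N1 at the transition state and a bond order of 1.53 for C6-N7.

Where does this point lie between the two ends? The transition state is early.

Does the path pause anywhere on the way? The path runs in one stage, with a synchronicity of 0.92 at the transition state.

Now the electrons. I compare the frontier orbitals of the two partners, and the gap from the HOMO of partner A to the LUMO of partner B at B3LYP-D3(BJ)/def2-SVP, 3.2 eV, is smaller than the gap from the HOMO of partner B to the LUMO of partner A at B3LYP-D3(BJ)/def2-SVP, 8.7 eV. Next I check the charge itself: partner A has given up 0.23 e of charge at the transition state, and partner B has taken up 0.23 e of charge at the transition state. I take the two atoms of one new bond. C6 shows a charge of -0.28 e on C6 at the reactant end of the path and then a charge of -0.16 e on C6 at the transition state. N1 shows a charge of -0.19 e on N1 at the reactant end of the path and then a charge of -0.27 e on N1 at the transition state.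

That leaves the energy, and I fix my convention for it: unless something else is named, barriers are counted from the separated molecules and given in enthalpy, in the gas phase, at ωB97M-V/def2-TZVP//B3LYP-D3(BJ)/def2-SVP. How high is the climb? The calculation gives a 2.5 kcal/mol barrier at ωB97M-V/def2-TZVP//B3LYP-D3(BJ)/def2-SVP in the gas phase, in enthalpy, above the separated molecules.

Does a polar continuum change that picture? The barrier, counted from the separated molecules, falls by 1.2 kcal/mol on the way from the gas phase into a conductor-like polarizable continuum model of acetonitrile, at B3LYP-D3(BJ)/def2-SVP, in electronic energy.

Where does the step end? I close the ledger with a reaction energy of -67.2 kcal/mol at ωB97M-V/def2-TZVP//B3LYP-D3(BJ)/def2-SVP in the gas phase, in enthalpy, between the separate, relaxed molecules of the two sides.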